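`C=C/[CH:4]=[N+:1](/C)[O-:2].CO[C:9](C)=[CH2:7]`

What does replacing the methoxy group on C9 by a trifluoromethyl group do to the barrier and the transition state of this ring closure?

The bonds change in a ring of five atoms: C4, N1 and O2 of the dipole `C=C/[CH:4]=[N+:1](/C)[O-:2]`, and C7 and C9 of the alkene `CO[C:9](C)=[CH2:7]`. In the methoxy member, the whole reaction is drawn as `C=C/[CH:4]=[N+:1](/C)[O-:2].CO[C:9](C)=[CH2:7]>>C=C[C@@H:4]1[N:1](C)[O:2][CH2:7][C@:9]1(C)OC`. The trifluoromethyl member differs in one group alone, with the alkene `C[C:9](C(F)(F)F)=[CH2:7]` as partner and `C=C[C@H:4]1[N:1](C)[O:2][CH2:7][C@@:9]1(C)C(F)(F)F` as product. On the dipole, C4 carries a vinyl group and N1 carries a methyl group, and formal charges stand on N1 and O2. The product is drawn with no formal charges. Two bonds form, C4-C9 and O2-C7. C4-N1 drops to a single bond, and C9-C7 drops to a single bond.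

The varied group stands directly on C9, an atom that gains a bond, and C9 keeps its methyl group in both members. C7, the methylene end, is the neighbour of C9 and gains a bond to O2. Three questions are open. How high is each barrier? What happens at C4-C9, the new bond on the carbon that carries the group? What happens at O2-C7, one atom away from it?

For all that comes, the level is ωB97M-V/def2-TZVP//B3LYP-D3(BJ)/def2-SVP in the gas phase, the energies are given in electronic energy and a barrier is counted from the separated molecules, unless something else is named. The members are compared by their endo transition states, and the exo ones are left out. Endo and exo go by the alkene's methyl group here, and not by its trifluoromethyl or ether group. Turning to the barrier, going from the methoxy member to the trifluoromethyl member lowers the barrier in electronic energy above the separated molecules at ωB97M-V/def2-TZVP//B3LYP-D3(BJ)/def2-SVP in the gas phase by 8.6 kcal/mol, from 26.6 kcal/mol to 18.0 kcal/mol.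

The next place to look is the new bond at C9. The optimised structure of the methoxy member has a C4-C9 distance of 2.21 Å at the transition state of the methoxy member, and that of the trifluoromethyl member has a C4-C9 distance of 2.24 Å at the transition state of the trifluoromethyl member.

O2-C7 comes next, and with it the question of how far and how evenly the two new bonds have formed. For this comparison, the bond orders are of Wiberg's kind, in the IAO basis, at B3LYP-D3(BJ)/def2-SVP. In the calculation, the two members are about the same in the O2-C7 distance, the mean share of their change in bond order that the two forming bonds have made and the synchronicity, all at the transition state. As for its place on the path, the transition state is central in both members.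

Where does each step end? For the two closed rings, the reaction energy in electronic energy between the separate, relaxed molecules of the two sides at ωB97M-V/def2-TZVP//B3LYP-D3(BJ)/def2-SVP in the gas phase for the methoxy member, -21.3 kcal/mol, is higher than that for the trifluoromethyl member, -29.2 kcal/mol.

A second pair of barriers stands beside the first: the barrier in electronic energy above the separated molecules at B3LYP-D3(BJ)/def2-SVP in the gas phase for the methoxy member, 21.5 kcal/mol, is higher than that for the trifluoromethyl member, 13.3 kcal/mol.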